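As drawn, the step runs `c1ccc([N+:2](=[CH2:5])[O-:8])cc1.c1coc(C[C:9]#[CH:3])n1>>c1ccc([N:2]2[CH2:5][CH:3]=[C:9](Cc3ncco3)[O:8]2)cc1`. N2 carries a phenyl ring, bears a formal positive charge and is bonded to O8, which bears a formal negative charge. C5 is a bare methylene end. On the other partner, C3 is the terminal alkyne carbon with its one hydrogen, and C9 bears a methylene group that links it to an oxazole ring. Two bonds form, C5-C3 and O8-C9, and C5-N2 drops to a single bond while C3-C9 drops to a double bond. The drawn product holds a five-membered ring. As drawn, from left to right, this step is a 1,3-dipolar cycloaddition of a nitrone to an alkyne.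

The forecaster reasoned that the phenyl group on N2 would make this dipole slightly less reactive. The forecaster expected nothing at the bare C5 to obstruct the new bond. The oxazole-bearing chain should behave much like a plain alkyl chain and should leave the triple bond neither activated nor deactivated. The forecaster concluded that the unsubstituted carbon end would pull the barrier down. For the overall energy, the forecaster reasoned that trading a pi bond of each partner for two sigma bonds would release much energy. Lost conjugation with the phenyl ring and the cost of the ring should temper that gain.

Unless something else is named, an energy here is an electronic energy at ωB97M-V/def2-TZVP on geometries from B3LYP-D3(BJ)/def2-SVP in the gas phase and a barrier is counted from the separated molecules. The calculation gives a barrier of 8.1 kcal/mol in electronic energy above the separated molecules at ωB97M-V/def2-TZVP//B3LYP-D3(BJ)/def2-SVP in the gas phase. The blind forecast of 13.0 kcal/mol for the barrier in electronic energy above the separated molecules at ωB97M-V/def2-TZVP//B3LYP-D3(BJ)/def2-SVP in the gas phase came out 4.9 kcal/mol too high.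

The kinds of energy come next. The first correction brings a barrier of 9.2 kcal/mol in electronic energy with zero-point energy above the separated molecules at ωB97M-V/def2-TZVP//B3LYP-D3(BJ)/def2-SVP in the gas phase. Next comes a barrier of 8.8 kcal/mol in enthalpy above the separated molecules at ωB97M-V/def2-TZVP//B3LYP-D3(BJ)/def2-SVP in the gas phase. The step to free energy yields a barrier of 22.3 kcal/mol in free energy (harmonic, 1 atm) above the separated molecules at ωB97M-V/def2-TZVP//B3LYP-D3(BJ)/def2-SVP in the gas phase. The treatment of low modes after Grimme gives each vibration an entropy between that of a harmonic oscillator and that of a free rotor, the softer the vibration the closer to the rotor, while zero-point energy and enthalpy stay harmonic. That treatment brings a barrier of 23.4 kcal/mol in free energy (low modes after Grimme, 1 atm) above the separated molecules at ωB97M-V/def2-TZVP//B3LYP-D3(BJ)/def2-SVP in the gas phase. A change of standard state leads to a barrier of 20.4 kcal/mol in free energy (harmonic, 1 M) above the separated molecules at ωB97M-V/def2-TZVP//B3LYP-D3(BJ)/def2-SVP in the gas phase. Taking both changes gives a barrier of 21.5 kcal/mol in free energy (low modes after Grimme, 1 M) above the separated molecules at ωB97M-V/def2-TZVP//B3LYP-D3(BJ)/def2-SVP in the gas phase.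

The same structures can also be passed to other functionals. Keeping the structures of the saddle point and of the minima on both sides as B3LYP-D3(BJ)/def2-SVP gave them, the barrier in electronic energy above the separated molecules in the gas phase is 2.3 kcal/mol at B3LYP-D3(BJ)/def2-SVP, 10.9 kcal/mol at B3LYP/6-31G(d), 5.8 kcal/mol at PBE0-D3(BJ)/def2-TZVP, 5.5 kcal/mol at ωB97X-D/def2-SVP and 8.1 kcal/mol at ωB97M-V/def2-TZVP. Set against the geometry's own level, from B3LYP-D3(BJ)/def2-SVP to B3LYP/6-31G(d)//B3LYP-D3(BJ)/def2-SVP the barrier, counted from the separated molecules, rises by 8.6 kcal/mol; both barriers are in electronic energy in the gas phase. Likewise, from B3LYP-D3(BJ)/def2-SVP to PBE0-D3(BJ)/def2-TZVP//B3LYP-D3(BJ)/def2-SVP the barrier, counted from the separated molecules, rises by 3.5 kcal/mol; both barriers are in electronic energy in the gas phase. In the same way, from B3LYP-D3(BJ)/def2-SVP to ωB97X-D/def2-SVP//B3LYP-D3(BJ)/def2-SVP the barrier, counted from the separated molecules, rises by 3.2 kcal/mol; both barriers are in electronic energy in the gas phase.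

Continuum media come last. For acetonitrile, at B3LYP-D3(BJ)/def2-SVP, in electronic energy, a conductor-like polarizable continuum model of acetonitrile in place of the gas phase raises the barrier, counted from the separated molecules, by 2.5 kcal/mol; at B3LYP-D3(BJ)/def2-SVP, in electronic energy, the SMD (solvation model based on density) continuum model of acetonitrile in place of the gas phase raises the barrier, counted from the separated molecules, by 1.8 kcal/mol. For toluene, at B3LYP-D3(BJ)/def2-SVP, in electronic energy, a conductor-like polarizable continuum model of toluene in place of the gas phase raises the barrier, counted from the separated molecules, by 1.4 kcal/mol; at B3LYP-D3(BJ)/def2-SVP, in electronic energy, the SMD (solvation model based on density) continuum model of toluene in place of the gas phase raises the barrier, counted from the separated molecules, by 1.7 kcal/mol.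

What remains is where the step leads. The path shows a -47.9 kcal/mol reaction energy in electronic energy between the minima at the two ends of the path at B3LYP-D3(BJ)/def2-SVP in the gas phase. It also shows a -49.9 kcal/mol reaction energy in electronic energy between the minima at the two ends of the path at ωB97M-V/def2-TZVP//B3LYP-D3(BJ)/def2-SVP in the gas phase. The two sides show a -56.6 kcal/mol reaction energy in electronic energy between the separate, relaxed molecules of the two sides at ωB97M-V/def2-TZVP//B3LYP-D3(BJ)/def2-SVP in the gas phase. The blind forecast of -38.0 kcal/mol for the reaction energy in electronic energy between the separate, relaxed molecules of the two sides at ωB97M-V/def2-TZVP//B3LYP-D3(BJ)/def2-SVP in the gas phase came out 18.6 kcal/mol too high.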